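In `C[C:8]1=[C:7](OC(F)(F)F)[CH2:9][N:1]=[N:6][CH2:2]1>>C[C:8]([C:7](OC(F)(F)F)=[CH2:9])=[CH2:2].[N:1]#[N:6]`, the bonds that have to break are C9-N1 and C2-N6, and the bonds to be made are the double bonds C9-C7 and C8-C2 and the triple bond N6-N1. The step drawn here, read from left to right, is a retro-Diels-Alder loss of dinitrogen from a 3,6-dihydropyridazine to a diene.

The left side is a single molecule: a six-membered ring that holds two adjacent nitrogen atoms joined by a double bond, and four carbon atoms in an unbroken chain between them. C9 and C2 are the two methylene carbons of that chain, C9 bonded to N1 and C2 bonded to N6. Between them stand C7 and C8, joined by the drawn ring double bond. C7 is bonded to C9 and bears a trifluoromethoxy group through its oxygen; C8 is bonded to C2 and bears a methyl group. In the product, C7-C8 drops to a single bond. The right side holds two separate molecules. One is an open-chain diene whose four-carbon backbone runs C9, C7, C8, C2, with C9 and C2 as its terminal carbons. The other is dinitrogen, made up of N1 and N6.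

All energies are electronic energies in the gas phase; the geometries come from B3LYP-D3(BJ)/def2-SVP and stay the same at both levels; reaction energies are differences between the separate, relaxed molecules of the two sides. From B3LYP/def2-SVP to B3LYP-D3(BJ)/def2-SVP this step's reaction energy goes from -34.4 kcal/mol to -30.9 kcal/mol: the reaction energy shifts by +3.5 kcal/mol. For this class (345 counted steps), the median shift is +3.9 kcal/mol, with eight of ten between +3.3 kcal/mol and +5.6 kcal/mol; this step, one of those counted, lies inside that span. With a further step of this class in hand, the reaction energy at B3LYP-D3(BJ)/def2-SVP is estimated as the one at B3LYP/def2-SVP plus 3.9 kcal/mol; the margin is 1.7 kcal/mol (how far the span above reaches from its median); the margin tells how well the one level can stand in for the other in this class, not how accurate either is. Worked on this step, -34.4 kcal/mol plus 3.9 kcal/mol makes -30.5 kcal/mol; the calculation at B3LYP-D3(BJ)/def2-SVP has -30.9 kcal/mol, 0.4 kcal/mol away, inside the margin. With the geometries unchanged, a better level, ωB97M-V/def2-TZVP, gives this step a reaction energy of -36.4 kcal/mol.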